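The question: for the step `C/[N:5]=[N+:9](\C)[N-:6]C(=O)C(F)(F)F.C[C:4]#[CH:7]>>C[N:5]1[N:9](C)[N:6](C(=O)C(F)(F)F)[C:4](C)=[CH:7]1`, which bonds change between which labelled atoms, and what barrier does the calculation give? One reactant is an open chain of three nitrogens. N5, at one end, bears a methyl group; N9, in the middle, bears a second methyl group and the formal positive charge; N6, at the other end, bears the formal negative charge and an acyl group, a carbonyl carbon carrying a trifluoromethyl group. The other reactant is propyne: C4 bears a methyl group, and C7, at the open end of the triple bond, bears one hydrogen. As drawn, from left to right, this step is a 1,3-dipolar cycloaddition of an azimine to an alkyne.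

The two ends of the nitrogen chain are the atoms that bond to the alkyne, and the reaction as drawn pairs them in one particular way. N5, with its methyl group, meets the hydrogen-bearing C7, and the N5-C7 bond forms. N6, with its acyl group, meets the methyl-bearing C4, and the N6-C4 bond forms. N5-N9 drops to a single bond, and C7-C4 drops to a double bond. N9-N6 is drawn as a single bond in both the reactant and the product. At the saddle point the reacting atoms N5, N9, N6, C4 and C7 form a ring of five atoms. The product holds a new five-membered ring, with three nitrogens in a row and a carbon-carbon double bond. In that ring N9 and N6 carry no formal charge, and the methyl groups, the acyl group and the hydrogen stay on the atoms that held them.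

On geometries from B3LYP-D3(BJ)/def2-SVP throughout: electronic energies in the gas phase, with barriers from the separated molecules. This step's barrier is 14.3 kcal/mol at B3LYP/def2-SVP and 6.0 kcal/mol at B3LYP-D3(BJ)/def2-SVP: it moves by -8.3 kcal/mol. The 255 steps of its class computed alike show -8.8 kcal/mol in the median for that change, eight of ten between -10.2 kcal/mol and -7.4 kcal/mol: this step lies inside that span. A next step of this class computed alike: its barrier at B3LYP/def2-SVP plus the class's median, give or take 1.4 kcal/mol, is what to expect at B3LYP-D3(BJ)/def2-SVP: it held in eight of ten or more of these steps. This step's own sum, 5.5 kcal/mol, misses its barrier at B3LYP-D3(BJ)/def2-SVP by 0.5 kcal/mol: within the allowance.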